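Look at this step with me: `[Cl:7][C:5][Cl:6].Fc1c(F)c(F)c([C:9]#[C:2]c2ccccc2)c(F)c1F>>Fc1c(F)c(F)c([C:9]2=[C:2](c3ccccc3)[C@:5]2([Cl:7])[Cl:6])c(F)c1F`. The forecaster thought that the chlorine lone pairs would donate into the empty orbital of the carbene carbon C5 and temper its reactivity. Before you follow that thought any further, what are we looking at? The step drawn here, read from left to right, is an addition of a singlet carbene to an alkyne (a cyclopropene forms). As for the names, partner A is `[Cl:7][C:5][Cl:6]`, which bears C5, Cl6 and Cl7, and partner B is `Fc1c(F)c(F)c([C:9]#[C:2]c2ccccc2)c(F)c1F`, which bears C2 and C9. You can read the rest off the drawing. The triple bond carries two aryl groups, a pentafluorophenyl ring on C9 and a phenyl ring on C2. Two bonds form, C5-C9 and C5-C2. The product holds a three-membered ring.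

So what would such a carbene do? The forecaster reasoned that it would behave as an electrophile. The filled pi orbital of the alkyne should donate into the empty carbene orbital during the approach. How high should the climb be? The forecaster argued that an alkyne would be a weaker nucleophile per pi bond and that the two aryl groups would delocalize its pi system. A real barrier above the separated molecules should appear for those reasons. The pentafluorophenyl ring on C9 was thought to withdraw density from the triple bond and to raise that barrier further.

Now, which carbon should C5 lean toward? The forecaster reasoned that the phenyl ring on C2 would stabilize developing positive charge better than the pentafluorophenyl ring on C9. It concluded that C5 would lean toward C9, with C5-C9 the shorter distance at the transition state and C5-C2 the longer one. And the look of that transition state? The forecaster inferred that it would be early, since the new bonds should still be long and the triple bond should be hardly distorted.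

Leave the forecast there and turn to the calculation. Which pair of frontier orbitals stands closer for you to consider? The gap from the HOMO of partner B to the LUMO of partner A at B3LYP-D3(BJ)/def2-SVP, 3.0 eV, is smaller than the gap from the HOMO of partner A to the LUMO of partner B at B3LYP-D3(BJ)/def2-SVP, 5.0 eV.

Before any energy, you need the convention: unless something else is named, an energy here is an electronic energy at ωB97M-V/def2-TZVP on geometries from B3LYP-D3(BJ)/def2-SVP in the gas phase, and a barrier is counted from the separated molecules. For the step as a whole, the calculation gives a reaction energy of -69.9 kcal/mol in electronic energy between the separate, relaxed molecules of the two sides at ωB97M-V/def2-TZVP//B3LYP-D3(BJ)/def2-SVP in the gas phase. Now the climb. The first figure to note is a barrier in electronic energy above the complex of the two partners at ωB97M-V/def2-TZVP//B3LYP-D3(BJ)/def2-SVP in the gas phase that comes to 4.3 kcal/mol. The second figure is a barrier in electronic energy above the separated molecules at ωB97M-V/def2-TZVP//B3LYP-D3(BJ)/def2-SVP in the gas phase that comes to -0.4 kcal/mol. The blind forecast of 7.0 kcal/mol for the barrier in electronic energy above the separated molecules at ωB97M-V/def2-TZVP//B3LYP-D3(BJ)/def2-SVP in the gas phase lies 7.4 kcal/mol over the calculated value. The minus sign means that the saddle point lies below the separated molecules, which first bind to a complex 4.7 kcal/mol below them.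

Where do the two new bonds stand at the saddle point? The optimised structure has C5-C9 measuring 2.63 Å at the transition state. The forecast of 2.20 Å for C5-C9 is 0.43 Å shorter than the calculated value. The other new bond appears as C5-C2 measuring 2.30 Å. Concerning that distance, the forecast of 2.60 Å for C5-C2 is 0.30 Å longer than the calculated value. For scale, you can set beside these C5-C9 measuring 1.45 Å at the product end of the path and C5-C2 measuring 1.46 Å.

One note on the scale of what comes next: charges are IAO charges and bond orders are Wiberg bond orders in the IAO basis, at B3LYP-D3(BJ)/def2-SVP. At the saddle point the two forming bonds show a bond order of 0.16 for C5-C9 at the transition state and a bond order of 0.22 for C5-C2. The bond between the two alkyne carbons shows a bond order of 2.44 for C9-C2. The two bonds to chlorine show a bond order of 1.21 for Cl7-C5 and a bond order of 1.22 for C5-Cl6. How far along their way does that put the forming bonds? C5-C9 has covered 13% of the way to its product bond order, and C5-C2 has covered 19% of the way to its product bond order. The two forming bonds have made 16% of their change in bond order on average. The blind forecast that the transition state would be early holds: the transition state is early.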